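`Fc1ccc([C:2]#[N+:3][CH2-:6])cc1.N#CC[N:7]=[CH2:9]`

One group separates the two reactions: C2 carries a 4-fluorophenyl group in `[CH2-][N+]#Cc1ccc(F)cc1` and a hydrogen atom in `C#[N+][CH2-]`. Everything else is shared, including the partner `C=NCC#N`. Drawn with labels, the 4-fluorophenyl member runs `Fc1ccc([C:2]#[N+:3][CH2-:6])cc1.N#CC[N:7]=[CH2:9]>>N#CC[N:7]1[CH2:6][N:3]=[C:2](c2ccc(F)cc2)[CH2:9]1`. The product `N#CC[N:7]1[CH2:6][N:3]=[C:2](c2ccc(F)cc2)[CH2:9]1` holds a five-membered ring. The labels call for two new bonds: C2-C9 forms at one end of the partner and C6-N7 forms at the other, while C9-N7 drops to a single bond and C2-N3 drops from a triple to a double bond. The varied group sits directly on C2, an atom that gains a bond. C6 lies two bonds away from C2, through N3.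

A sceptic assumes nothing here and has several things to ask. What does the exchange do to the barrier? Does it touch the bond at C2 alone, or the more distant C6-N7 as well? Does the charge on C2 respond? Where does each step end?

The barrier comes first, and it needs a convention: barriers are counted from the separated molecules; unless something else is named they are given in electronic energy, in the gas phase, at ωB97M-V/def2-TZVP//B3LYP-D3(BJ)/def2-SVP. On that footing, going from the hydrogen member to the 4-fluorophenyl member lowers the barrier in electronic energy above the separated molecules at ωB97M-V/def2-TZVP//B3LYP-D3(BJ)/def2-SVP in the gas phase by 1.4 kcal/mol, from 3.0 kcal/mol to 1.6 kcal/mol.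

A barrier alone leaves the structure at its top unexamined. For the structures, charges are IAO charges and bond orders are Wiberg bond orders in the IAO basis, at B3LYP-D3(BJ)/def2-SVP. Where along the path does each member stand at its saddle point? In the calculation, the transition state is early in both members.

The exchange was made on C2, and that atom comes next. What charge does it carry in each member at this point? The charge on C2 at the transition state of the hydrogen member, -0.09 e, is more negative than that at the transition state of the 4-fluorophenyl member, 0.04 e.

Then the bonds: how far has C2-C9 come in each member, and does C6-N7, away from the group, answer differently? The same question goes to the charges on C6, C9 and N7. For these, the two members are about the same in the share of its change in bond order that C2-C9 has made, the share of its change in bond order that C6-N7 has made, the charge on C6, the charge on C9 and the charge on N7, all at the transition state.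

One thing remains open, the end of the step. For the reaction as a whole, the reaction energy in electronic energy between the separate, relaxed molecules of the two sides at ωB97M-V/def2-TZVP//B3LYP-D3(BJ)/def2-SVP in the gas phase for the 4-fluorophenyl member, -70.5 kcal/mol, is lower than that for the hydrogen member, -68.6 kcal/mol.

Does the order of the two barriers hang on the method? The barrier in electronic energy above the separated molecules at B3LYP-D3(BJ)/def2-SVP in the gas phase for the 4-fluorophenyl member, -1.9 kcal/mol, is lower than that for the hydrogen member, 0.2 kcal/mol.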